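What happens, bond by bond, in `CC[N+:5](=[CH2:9])[O-:4].c1ccc(C[C:3]#[CH:7])nc1>>CC[N:5]1[CH2:9][C:3](Cc2ccccn2)=[CH:7][O:4]1`, and how high is the barrier on the way?

Two bonds have to be made, C9-C3 and O4-C7, and none is drawn as broken. C9-N5 drops to a single bond. C3-C7 is a triple bond on the left of the arrow and a double bond on the right. In the first partner, `[CH2:9]=[N+:5]([O-:4])CC`, C9 is the methylene end, joined by its double bond to N5. N5 also carries the ethyl group and O4, and it bears the formal plus charge, while O4 bears the formal minus charge. In the second partner, `[CH:7]#[C:3]Cc1ccccn1`, C7 is the terminal carbon with its hydrogen, and C3 carries the methylene group that links it to the pyridine ring. The ethyl group and the pyridine ring are drawn alike on both sides of the arrow. C9 joins C3 and O4 joins C7, so both partners end up in one ring. Drawn in `CC[N:5]1[CH2:9][C:3](Cc2ccccn2)=[CH:7][O:4]1`, that ring has five members: N5, C9, C3, C7 and O4. N5 and O4 carry no formal charge there.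

The step drawn here, read from left to right, is a 1,3-dipolar cycloaddition of a nitrone to an alkyne.

The path runs in one stage. For the numbers that come next, unless the sentence names something else, read every energy as electronic energy at B3LYP-D3(BJ)/def2-SVP in the gas phase and every barrier as measured from the complex of the two partners. In the same way, by bond order is meant the Wiberg bond order in the IAO basis, by charge the IAO charge.

Where does the transition state lie? 40% of the stretch of the path in which the bonds change lies before the transition state. The atoms to look at there are C9 and C3, and O4 and C7: the point at 40% of the stretch of the path in which the bonds change has an electronic energy at B3LYP-D3(BJ)/def2-SVP in the gas phase of 15.7 kcal/mol above the complex of the two partners, with 2.15 Å for C9-C3 (bond order 0.36), 2.11 Å for O4-C7 (0.33).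

How high is the barrier? The calculation gives a barrier of 15.7 kcal/mol above the complex of the two partners, in electronic energy at B3LYP-D3(BJ)/def2-SVP in the gas phase, beside a barrier of 19.5 kcal/mol above the complex of the two partners, in electronic energy at ωB97M-V/def2-TZVP//B3LYP-D3(BJ)/def2-SVP in the gas phase.

Is this transition state early or late? Early or late is judged here by the bond orders: on average the two forming bonds have come 33% of their way at the transition state (early under 40%, late over 60%), which makes it early; the place on the way, in per cent of the stretch, is a second measure.

Then the bonds to look at are again C9-C3 and O4-C7: the point at 74% of the stretch of the path in which the bonds change has an electronic energy at B3LYP-D3(BJ)/def2-SVP in the gas phase of 4.7 kcal/mol below the complex of the two partners, with 1.72 Å for C9-C3 (bond order 0.83), 1.79 Å for O4-C7 (0.75).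

The path goes on beyond the point at 74% of that stretch: the energy there is still 37.0 kcal/mol above the minimum at the product end of the path. The step has a -41.7 kcal/mol reaction energy between the minima at the two ends of the path, in electronic energy at B3LYP-D3(BJ)/def2-SVP in the gas phase.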